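What sits on the reacting atoms here? Read it off the drawing: `Brc1ccc(/[CH:9]=[CH:8]/[CH2:5][O:1][C:6]#[N:4])cc1>>Brc1ccc([C@@H:9]([N:4]=[C:6]=[O:1])[CH:8]=[CH2:5])cc1`. As drawn, from left to right, this step is a [3,3]-sigmatropic rearrangement of an allylic cyanate or thiocyanate to an isocyanate or isothiocyanate.

Start with C9. It carries one hydrogen and an aryl ring, and that ring has a bromine atom at the para position. C9 is joined by a double bond, drawn trans, to C8, which carries one hydrogen. Next to C8 stands C5, a methylene carbon, and C5 holds O1. What is on the other side of O1? The cyano group: C6 is attached to O1 and joined to N4 by a triple bond. You can now read the chain from end to end: the oxygen on C5 at one end of the allyl unit, the aryl ring on C9 at the other.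

Which bonds change? One forms and one breaks. N4-C9 forms, a new carbon-nitrogen bond at the carbon with the aryl ring. O1-C5 breaks. Four further bonds change their order: C6-O1 rises to a double bond, N4-C6 goes from a triple to a double bond, C5-C8 rises to a double bond, and C8-C9 drops to a single bond. At the saddle point the reacting atoms O1, C5, C8, C9, N4 and C6 form a ring of six atoms. The aryl ring and its bromine atom are on none of the changing bonds.

What is new in the product? C9 now bears the nitrogen of an isocyanate group beside its hydrogen and the aryl ring, and it is a stereocentre as drawn, while C8 and C5 make up a terminal vinyl group.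

Counted from the reactant at its lowest located minimum: electronic energies, gas phase, geometries from B3LYP-D3(BJ)/def2-SVP throughout. This step's barrier is 13.0 kcal/mol at B3LYP-D3(BJ)/def2-SVP and 18.0 kcal/mol at ωB97M-V/def2-TZVP: it moves by +5.0 kcal/mol. In its class, 165 steps computed alike, the same change comes to +5.1 kcal/mol in the median and to between +4.1 kcal/mol and +6.9 kcal/mol in eight of ten: this step lies inside that span. In eight of ten or more of these steps the class's median, added to the barrier at B3LYP-D3(BJ)/def2-SVP, gave the barrier at ωB97M-V/def2-TZVP to within 1.8 kcal/mol: on a next step of the class computed alike allow for that much. For this step the sum is 18.1 kcal/mol and the barrier at ωB97M-V/def2-TZVP 18.0 kcal/mol: 0.1 kcal/mol apart, within the allowance.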